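`C=[C:9]=[O:2].C[C:6](C)=[CH:1]N`

The bonds to make and to reduce all lie among C1, C6, C9 and O2 in `C=[C:9]=[O:2].C[C:6](C)=[CH:1]N>>C=[C:9]1[O:2][CH:1](N)[C:6]1(C)C`. In this step a carbon-carbon bond forms, a carbon-oxygen bond forms, a carbon-carbon double bond becomes a single bond and a carbon-oxygen double bond becomes a single bond; the steps of its class, steps that start from two molecules, taken from a public data set and computed anew, all share this pattern of bonds between the same elements. For the class it counts which bonds change and which of them share an atom, nothing else in the molecules; no member has more than 10 non-hydrogen atoms.

The ketene `C=[C:9]=[O:2]` has C9 as its central carbon, double-bonded to O2 on one side and to a methylene carbon on the other. The other molecule, `C[C:6](C)=[CH:1]N`, is an enamine with a primary amino group: C1 bears that nitrogen and one hydrogen, C6 bears two methyl groups, and a double bond joins C1 to C6. C6-C9 forms, joining the methyl-bearing carbon of the enamine to the central carbon of the ketene. C1-O2 forms, joining the nitrogen-bearing carbon to the ketene oxygen. C6-C1 drops to a single bond, and C9-O2 drops to a single bond. At the saddle point the reacting atoms form a ring of four atoms. New in `C=[C:9]1[O:2][CH:1](N)[C:6]1(C)C` is an oxetane ring made up of O2, C1, C6 and C9. In it C1 bears O2, the amino group and its hydrogen, C6 is a quaternary carbon with both methyl groups, and C9 bears O2, C6 and an exocyclic methylene.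

Barriers from the separated molecules, in electronic energy, in the gas phase, on geometries optimised at B3LYP-D3(BJ)/def2-SVP. The barrier of this step: 18.7 kcal/mol at B3LYP-D3(BJ)/def2-SVP; 18.6 kcal/mol at ωB97M-V/def2-TZVP; the move, -0.1 kcal/mol. That move has a median of +1.0 kcal/mol in its class (193 steps computed alike) and runs from -0.5 kcal/mol to +3.1 kcal/mol in eight of ten: this step lies inside that span. The class's median move, +1.0 kcal/mol, is smaller than the allowance, so it is the allowance that counts; for a next step computed alike expect the barrier at ωB97M-V/def2-TZVP within 2.1 kcal/mol of its barrier at B3LYP-D3(BJ)/def2-SVP plus the class's median: in the class itself that held for eight of ten or more of the steps. With nothing added this step's barriers at B3LYP-D3(BJ)/def2-SVP and at ωB97M-V/def2-TZVP lie 0.1 kcal/mol apart; once the median is added the distance is 1.1 kcal/mol (the sum: 19.7 kcal/mol): within the allowance; on this step the median added makes the miss larger, not smaller. The 193 steps counted include this step.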